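Which bonds change between the two sides of this step, and what sits at its reacting atoms? The reactant `CCO[C:3](=O)[O:8]/[CH:4]=[CH:2]\[CH:7]=[N:9]\C` has an ethoxycarbonyl group on O8 and a methyl group on N9; the product `CCO[C:3](=O)[N:9](C)/[CH:7]=[CH:2]\[CH:4]=[O:8]` has the same ethoxycarbonyl group on N9, beside that methyl group. As drawn, from left to right, this step is a 1,5-shift of an acyl group from oxygen to nitrogen.

The reactant is an enol carbonate: O8 links the carbonyl carbon C3 to the alkene carbon C4, and a chain of three carbons, C4, C2 and C7, runs from O8 to the imine nitrogen N9. The product is a carbamate: N9 is now the nitrogen of that group, and the same three carbons end in an aldehyde, with O8 as its oxygen. The two molecules are isomers. One bond is new on the product side, N9-C3. One bond is gone, O8-C3. At C3 sit a carbonyl oxygen and an ethoxy group. C4 and C7, the two ends of the chain, each bear one hydrogen. Along the chain the drawn double bonds change places: C4-O8 rises to a double bond, C2-C4 drops to a single bond, C7-C2 rises to a double bond, and N9-C7 drops to a single bond.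

Everything here is at B3LYP-D3(BJ)/def2-SVP in the gas phase, the geometries and harmonic frequencies too; both reaction energies are differences between the reactant and the product, each at its lowest located minimum, product side less reactant side; throughout this class one molecule becomes another; 298.15 K, every species an ideal gas at 1 atm. This step has an electronic reaction energy of -12.3 kcal/mol; in free energy it stands at -11.5 kcal/mol: a correction of +0.8 kcal/mol. +0.2 kcal/mol is the entropy term by itself: with the count of molecules unchanged, translation carries over and rotation nearly so; beside the entropy term stands +0.6 kcal/mol of zero-point energy and thermal enthalpy. Class aside, over 14,077 computed steps in which one molecule becomes another, none larger than 26 non-hydrogen atoms, the corrections centre on a median of 0.0 kcal/mol, with four in five between -1.7 kcal/mol and +2.8 kcal/mol; for any such step of a class not counted here the electronic reaction energy stands as the estimate; margin 2.8 kcal/mol. Narrowed to this class (156 counted steps) the median correction is +1.4 kcal/mol and four in five fall between +0.5 kcal/mol and +2.4 kcal/mol; the step told here stands inside that range. With the class known, add 1.4 kcal/mol to a further step's electronic reaction energy to get the one in free energy, with a margin of 1.0 kcal/mol (how far that range reaches from its median); a margin here is on the correction alone, not on the reaction energy's own accuracy. On this step the coarser rule adds nothing: -12.3 kcal/mol against -11.5 kcal/mol computed, 0.8 kcal/mol apart, inside the coarser rule's margin of 2.8 kcal/mol. By the class's median, -12.3 kcal/mol plus 1.4 kcal/mol, the estimate for this step is -10.9 kcal/mol: a gap of 0.6 kcal/mol to the computed -11.5 kcal/mol, inside the class's margin of 1.0 kcal/mol; here the class's rule comes nearer.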